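What can be read off the structures before any energy is asked for? In `FC(F)(F)[C:6]#[N+:2][O-:8]` the carbon C6 bears a trifluoromethyl group and is triply bonded to N2, which carries a positive formal charge; O8, attached to N2, carries the negative one. In `O=C1C=C(Cl)C(=O)[CH:3]=[CH:5]1` the atoms C3 and C5 are the two ends of a carbon-carbon double bond inside a six-membered ring. Each of them bears one hydrogen and each stands next to a carbonyl carbon. The chlorine sits on the other double bond of that ring, on the carbon joined to the carbonyl group next to C3.

The product is `O=C1C=C(Cl)C(=O)[C@H:3]2[O:8][N:2]=[C:6](C(F)(F)F)[C@@H:5]12`. C6-C5 forms and O8-C3 forms, so a second ring closes onto the quinone ring. C6-N2 drops to a double bond, and C5-C3 drops to a single bond. At the saddle point the reacting atoms form a ring of five atoms.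

How high does this saddle point lie above the two molecules, and by what convention is that height counted? The convention has to be known before any number means anything: what follows is electronic energy at B3LYP-D3(BJ)/def2-SVP in the gas phase wherever nothing else is named, with each barrier counted from the separated molecules. The saddle point and the minima on both sides were optimised there, and every other level is a single point on those geometries.

What does each level make of the height? Asked of all five, on the geometries optimised at B3LYP-D3(BJ)/def2-SVP, the saddle point's and those of the minima on both sides, the barrier in electronic energy above the separated molecules in the gas phase comes to 5.3 kcal/mol at B3LYP-D3(BJ)/def2-SVP, 8.8 kcal/mol at M06-2X/6-31G(d), 13.4 kcal/mol at M06-2X/def2-TZVP, 5.4 kcal/mol at PBE0-D3(BJ)/def2-SVP and 10.9 kcal/mol at ωB97X-D/6-311+G(d,p).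

And what does the step release? At the geometry's own level the calculation finds a reaction energy of -37.6 kcal/mol in electronic energy between the separate, relaxed molecules of the two sides at B3LYP-D3(BJ)/def2-SVP in the gas phase. Next stands a reaction energy of -48.2 kcal/mol in electronic energy between the separate, relaxed molecules of the two sides at M06-2X/6-31G(d)//B3LYP-D3(BJ)/def2-SVP in the gas phase. With the other basis set comes a reaction energy of -41.3 kcal/mol in electronic energy between the separate, relaxed molecules of the two sides at M06-2X/def2-TZVP//B3LYP-D3(BJ)/def2-SVP in the gas phase. Then there is a reaction energy of -44.2 kcal/mol in electronic energy between the separate, relaxed molecules of the two sides at PBE0-D3(BJ)/def2-SVP//B3LYP-D3(BJ)/def2-SVP in the gas phase. The remaining level yields a reaction energy of -42.1 kcal/mol in electronic energy between the separate, relaxed molecules of the two sides at ωB97X-D/6-311+G(d,p)//B3LYP-D3(BJ)/def2-SVP in the gas phase.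

How far does each barrier stand from that of the geometry's own level? In electronic energy in the gas phase, the change from B3LYP-D3(BJ)/def2-SVP to M06-2X/6-31G(d)//B3LYP-D3(BJ)/def2-SVP raises the barrier, counted from the separated molecules, by 3.5 kcal/mol. In electronic energy in the gas phase, the change from B3LYP-D3(BJ)/def2-SVP to M06-2X/def2-TZVP//B3LYP-D3(BJ)/def2-SVP raises the barrier, counted from the separated molecules, by 8.1 kcal/mol. In electronic energy in the gas phase, the change from B3LYP-D3(BJ)/def2-SVP to PBE0-D3(BJ)/def2-SVP//B3LYP-D3(BJ)/def2-SVP moves the barrier, counted from the separated molecules, by 0.1 kcal/mol, which counts as about the same. In electronic energy in the gas phase, the change from B3LYP-D3(BJ)/def2-SVP to ωB97X-D/6-311+G(d,p)//B3LYP-D3(BJ)/def2-SVP raises the barrier, counted from the separated molecules, by 5.6 kcal/mol.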